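The forecaster had what any chemist has before the computer starts: the drawing of the step, the list of bonds that change, the level and the medium. It had no number from the calculation, so no energy, no length and no bond order.

The step as drawn is `C[C@H](C1CCC1)[c:4]1[n:7][s:8][c:9](=O)[o:3]1>>C[C@H](C1CCC1)[C:4]#[N+:7][S-:8].O=[C:9]=[O:3]`. The step drawn here, read from left to right, is a loss of carbon dioxide from a 1,3,4-oxathiazol-2-one to a nitrile sulfide.

Start with the left side of the drawing. The ring has five atoms: C4, N7, S8, C9 and O3. C4 carries the side chain, a tertiary carbon bearing a methyl group and a cyclobutyl group. C9 carries the carbonyl oxygen outside the ring. C4-O3 and S8-C9 both break, so C9 and O3 leave with that carbonyl oxygen as carbon dioxide. C4, N7 and S8 remain joined as an open chain.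

What could be made of that from the drawing alone? The forecaster reasoned that the pi system of the ring had to be taken apart. The alkyl group on C4 should do little to the barrier, which should stay close to that of the parent ring. The forecaster guessed a single figure for the barrier on that reasoning.

The two breaking bonds were expected to stretch unevenly. The forecaster reasoned that S8-C9 was the longer and weaker bond to begin with and that sulfur would tolerate the developing negative charge. S8-C9 should therefore be stretched toward separation at the saddle point, while C4-O3 should be only moderately elongated. The forecaster argued that O3 would still be partly engaged in the change from carbonyl to carbon dioxide. An endothermic step should put the transition state somewhat past the midpoint, but the forecaster concluded that a still clearly bonded C4-O3 would make it central.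

Now the calculation. It locates a saddle point with a single imaginary frequency of 398i cm-1, and the path runs in one stage.

Take the carbon-oxygen bond of the ring. The optimised structures give C4-O3 measuring 1.37 Å at the reactant end of the path, then C4-O3 measuring 2.06 Å at the transition state. The forecast of 1.90 Å for C4-O3 came out 0.16 Å too short.

The sulfur-carbon bond comes next. Here the optimised structures give S8-C9 measuring 1.79 Å at the reactant end of the path, then S8-C9 measuring 2.18 Å at the transition state. The forecast of 2.35 Å for S8-C9 came out 0.17 Å too long.

Lengths are one measure, and the bonding is another. For that, by bond order is meant the Wiberg bond order in the IAO basis, by charge the IAO charge, at B3LYP-D3(BJ)/def2-SVP. The saddle point has C4-O3 with a bond order of 0.26 at the transition state and S8-C9 with a bond order of 0.54. The other two changing bonds appear there as C4-N7 with a bond order of 2.29 and C9-O3 with a bond order of 1.54.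

How far has each breaking bond come? C4-O3 has covered 75% of the way to its product bond order, and S8-C9 has covered 49% of the way to its product bond order. The two breaking bonds have made 62% of their change in bond order on average. The blind forecast that the transition state would be central does not hold: this is a late transition state.

As for the sequence, along the path C4-O3 changes before S8-C9. At the transition state, C4-O3 is further along than S8-C9. The motion across the top of the pass deserves a look too. C4-O3 makes up 63% of the stretching of the two breaking bonds in the imaginary mode, and S8-C9 makes up 37% of the stretching of the two breaking bonds in the imaginary mode. The calculation scores the pair with a synchronicity of 0.79 at the transition state.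

The atoms that leave as carbon dioxide can be followed by their charges. The calculation has C9 with a charge of 0.36 e at the reactant end of the path, then C9 with a charge of 0.51 e at the transition state. Its neighbour in the ring has O3 with a charge of -0.29 e at the reactant end of the path, then O3 with a charge of -0.44 e at the transition state.

Now the energy of the step. Unless something else is named, an energy here is an electronic energy at M06-2X/def2-TZVP on geometries from B3LYP-D3(BJ)/def2-SVP in the gas phase, and a barrier is counted from the minimum at the reactant end of the path. Across the whole step, the calculation has a 12.1 kcal/mol reaction energy in electronic energy between the minima at the two ends of the path at M06-2X/def2-TZVP//B3LYP-D3(BJ)/def2-SVP in the gas phase.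

Next, the surroundings. Going from the gas phase to the SMD (solvation model based on density) continuum model of acetonitrile at B3LYP-D3(BJ)/def2-SVP, in electronic energy, lowers the barrier, counted from the reactant at its lowest located minimum, by 2.0 kcal/mol. Going from the gas phase to the SMD (solvation model based on density) continuum model of toluene at B3LYP-D3(BJ)/def2-SVP, in electronic energy, moves the barrier, counted from the reactant at its lowest located minimum, by 1.0 kcal/mol, which counts as about the same.

Last comes the climb itself. On the geometries optimised at B3LYP-D3(BJ)/def2-SVP, the saddle point's and those of the minima on both sides, the barrier in electronic energy above the minimum at the reactant end of the path in the gas phase comes to 31.8 kcal/mol at B3LYP-D3(BJ)/def2-SVP, 32.1 kcal/mol at B3LYP/6-31G(d), 32.2 kcal/mol at B3LYP-D3(BJ)/6-31G(d), 37.8 kcal/mol at ωB97X-D/def2-TZVP and 37.4 kcal/mol at M06-2X/def2-TZVP. The blind forecast of 35.0 kcal/mol for the barrier in electronic energy above the minimum at the reactant end of the path at M06-2X/def2-TZVP//B3LYP-D3(BJ)/def2-SVP in the gas phase came out 2.4 kcal/mol too low.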